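The bonds to make and break are all in `C#[C:5][N:7](N)[C:6](C)=[O:1]>>C#[C:5][O:1]/[C:6](C)=[N:7]/N`. C5-O1 forms. N7-C5 breaks. A class here gathers steps in which the same bonds change; in this step a carbon-oxygen bond forms, a carbon-nitrogen bond breaks, a carbon-nitrogen single bond becomes a double bond and a carbon-oxygen double bond becomes a single bond; its fellow members are steps that start from one molecule, from two public data sets, recomputed here. The class takes in which changing bonds share an atom and leaves out all else in a structure; in size the members go up to 10 non-hydrogen atoms.

Now the drawing itself, for when I come back to this. The reactant is an open-chain amide, and its nitrogen, N7, carries three groups: an amino group, an ethynyl group bound through C5, and the acetyl carbon C6. C5 is the inner carbon of that ethynyl group, triple-bonded to an end carbon that holds one hydrogen. C6 holds a methyl group and the double-bonded oxygen O1, which has no other bond as drawn. C5 and O1 are linked through N7 and C6. In the step, C5 parts from N7 and binds O1, and the ethynyl group ends up on oxygen. N7-C6 rises to a double bond and C6-O1 drops to a single bond. At the saddle point the reacting atoms C5, N7, C6 and O1 form a ring of four atoms. New in the product: O1 now bears C5 and C6, C6 bears the methyl group and a double bond to N7, and N7 bears the amino group.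

The geometries come from B3LYP-D3(BJ)/def2-SVP; the barriers, electronic energies in the gas phase, count from the minimum at the reactant end of the path. This step's barrier reads 59.5 kcal/mol at B3LYP/def2-SVP and 60.3 kcal/mol at B3LYP-D3(BJ)/def2-SVP, a move by +0.8 kcal/mol. For that change the class's median is +0.3 kcal/mol over 122 steps computed alike; eight of ten lie between -0.5 kcal/mol and +1.0 kcal/mol; this step lies inside that span. A small median move, +0.3 kcal/mol: the allowance is what to mind; what carries over to a next step computed alike is the barrier at B3LYP/def2-SVP plus the class's median, with an allowance of 0.8 kcal/mol, as an estimate of the barrier at B3LYP-D3(BJ)/def2-SVP: eight of ten or more of the counted steps lay inside. Left as it stands, this step's 59.5 kcal/mol at B3LYP/def2-SVP lies 0.8 kcal/mol from its barrier at B3LYP-D3(BJ)/def2-SVP; the class's median added gives a sum of 59.8 kcal/mol, 0.5 kcal/mol away: within the allowance. The 122 steps counted include this step.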